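Take the drawing in front of you: `CC(=O)c1cccc([C:4]#[N+:8][S-:2])c1.C[CH:1]=[CH2:5]>>CC(=O)c1cccc([C:4]2=[N:8][S:2][C@H:1](C)[CH2:5]2)c1`. What sits on the reacting atoms? On the left you see a nitrile sulfide unit. C4 carries a benzene ring, and that ring has an acetyl group meta to the carbon bearing C4. The neighbour of C4 is N8, with a formal positive charge, and the neighbour of N8 is S2, with a formal negative charge. The other partner is propene. C1 bears the methyl group and one hydrogen, and C5 is the methylene end.

What must change? Two bonds form, C4-C5 and S2-C1. In the same step, C5-C1 drops to a single bond and C4-N8 drops to a double bond. The product as drawn holds a five-membered ring with sulfur and nitrogen side by side. Which end of propene goes where? The drawing tells you: C5 bonds to C4 and C1 bonds to S2, so the methyl group stands on the ring carbon joined to S2.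

The step drawn here, read from left to right, is a 1,3-dipolar cycloaddition of a nitrile sulfide to an alkene.

Now you need the terms for walking along the path. The level is B3LYP-D3(BJ)/def2-SVP in the gas phase and the energies are given in electronic energy, unless something else is named; a barrier is counted from the complex of the two partners. By bond order is meant the Wiberg bond order in the IAO basis.

Keep your eye on the atom pairs C4 and C5, and S2 and C1. In the calculation, 25% into the stretch of the path in which the bonds change, the electronic energy at B3LYP-D3(BJ)/def2-SVP in the gas phase stands at 10.3 kcal/mol above the complex of the two partners; C4-C5 is 2.39 Å long (bond order 0.17), S2-C1 is 2.90 Å long (0.14).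

Where does the transition state lie? The transition state lies at 34% of the stretch of the path in which the bonds change. And how do you class that position? Judged by how far the bond changes have come, the transition state is early.

How high is that saddle point? The climb comes out as an 11.0 kcal/mol barrier in electronic energy above the complex of the two partners at B3LYP-D3(BJ)/def2-SVP in the gas phase. Beside it stands a 14.1 kcal/mol barrier in electronic energy above the complex of the two partners at ωB97M-V/def2-TZVP//B3LYP-D3(BJ)/def2-SVP in the gas phase.

Do C4-C5 and S2-C1 change together, or one after the other? C4-C5 reaches half of its change at 47% of the stretch of the path in which the bonds change, and S2-C1 reaches half of its change at 53% of that stretch.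

How many stages does the path have? The path has a single stage.

Look again at C4-C5 and S2-C1. Along the computed path, 74% into the stretch of the path in which the bonds change, the electronic energy at B3LYP-D3(BJ)/def2-SVP in the gas phase stands at 11.1 kcal/mol below the complex of the two partners; C4-C5 is 1.68 Å long (bond order 0.88), S2-C1 is 2.46 Å long (0.70).

In the calculation, at 74% of that stretch the path is not yet at its end: the energy there lies 28.7 kcal/mol above the minimum at the product end of the path. The calculation gives a -39.8 kcal/mol reaction energy in electronic energy between the minima at the two ends of the path at B3LYP-D3(BJ)/def2-SVP in the gas phase. With the geometries unchanged, a better level, ωB97M-V/def2-TZVP, gives this step a reaction energy of -48.8 kcal/mol.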